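The question is which bonds have to be made and broken in the step `C[C@@H:1]1[CH:6]=[C:3](Oc2ccccc2)[CH2:8][C:5](=O)[O:2]1>>C/[CH:1]=[CH:6]/[C:3](Oc1ccccc1)=[CH2:8].O=[C:5]=[O:2]`, and what the drawing places at the reacting atoms.

As drawn, from left to right, this step is a retro-hetero-Diels-Alder loss of carbon dioxide from a 3,6-dihydro-2-pyranone to a diene.

Two bonds break: C8-C5 and C1-O2. C8-C3 rises to a double bond, C6-C1 rises to a double bond, O2-C5 rises to a double bond, and C3-C6 drops to a single bond. No pair of atoms that stands apart in the reactant is bonded on the product side.

The reactant, `C[C@@H:1]1[CH:6]=[C:3](Oc2ccccc2)[CH2:8][C:5](=O)[O:2]1`, is built on a six-membered ring of five carbons and one oxygen. C1 is the drawn stereocentre and carries a methyl group and one hydrogen. C6 carries one hydrogen, and C3 carries the phenoxy group through its oxygen. C8 is a methylene group lying between C3 and C5. C5 is a carbonyl carbon, bonded to its carbonyl oxygen and to the ring oxygen O2.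

Two separate molecules stand on the product side. The larger one, `C/[CH:1]=[CH:6]/[C:3](Oc1ccccc1)=[CH2:8]`, is an open chain with C1, C6, C3 and C8 in a row. Its double bond at C1 is drawn trans, with the methyl group on one side and C3 on the other, and C8 is now a terminal methylene group. The other, `O=[C:5]=[O:2]`, is carbon dioxide, with C5 as its central carbon and O2 as one of its two oxygens. C1 is a stereocentre in the reactant alone.

The geometries come from B3LYP-D3(BJ)/def2-SVP and stay the same at both levels; a reaction energy is the difference between the separate, relaxed molecules of the two sides; the energies are electronic, in the gas phase.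

At B3LYP/def2-SVP this step's reaction energy is -2.4 kcal/mol; at B3LYP-D3(BJ)/def2-SVP it is 2.6 kcal/mol; the shift is +5.0 kcal/mol; so the reaction energy changes sign with the level.

Within the class, over 492 counted steps, the median shift is +4.3 kcal/mol, with eight of ten between +3.6 kcal/mol and +5.9 kcal/mol; among those counted, this step lies inside that span.

For a further step of this class, add 4.3 kcal/mol to its reaction energy at B3LYP/def2-SVP to estimate the one at B3LYP-D3(BJ)/def2-SVP, with a margin of 1.6 kcal/mol, that span's farthest reach from its median; it is the shift's spread that the margin measures: how near either level comes to the true value is another matter.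

This step by the rule: -2.4 kcal/mol plus 4.3 kcal/mol comes to 1.9 kcal/mol, where B3LYP-D3(BJ)/def2-SVP gives 2.6 kcal/mol; the difference, 0.7 kcal/mol, is inside the margin.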